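Look at the reactant `C1CC1C[O:1][CH2:9][CH3:4]` with me. O1 sits between two carbons: on one side a methylene group that carries a cyclopropane ring, on the other C9. What does C9 carry? The oxygen O1, the methyl carbon C4, the hydrogen H9 and one further hydrogen. The products are `C1CC1C[O+:1]=[CH-:9]` and methane, `[CH4:4]`. Read the changes off the drawings. C4-C9 breaks. C9-H9 breaks. C4-H9 forms. The three reacting atoms C4, C9 and H9 make up a ring of three atoms at the transition state. The cyclopropane ring and its methylene group appear unchanged on both sides of the arrow.

What would you expect from the structures alone? A forecaster who saw no number reasoned as follows. It reasoned that hydrogen is light and would move ahead of the heavy atoms, so that the new bond to C4 should be made while the two carbons were still in contact. The parting of the two carbons was expected to come at the end. The forecaster argued that two bonds are given up for one new bond and a divalent carbon, so that the reaction should cost much energy and the transition state should lie near the product side. The forecaster thought that nothing would hold C4 near C9 once H9 had gone over, so that no intermediate should appear. The barrier was expected to be very high, and the forecaster held that help from the lone pair of O1 would take something off it.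

Now walk along the path. Two conventions come in here, said once. For the energies, barriers are counted from the minimum at the reactant end of the path; unless something else is named they are given in electronic energy, in the gas phase, at B3LYP-D3(BJ)/def2-SVP. For the bonds, the bond orders are of Wiberg's kind, in the IAO basis.

Where do the three atoms stand near the start of the stretch? The calculation gives a point there: 6% into the stretch of the path in which the bonds change, the electronic energy at B3LYP-D3(BJ)/def2-SVP in the gas phase stands at 58.7 kcal/mol above the minimum at the reactant end of the path; C4-H9 is 2.07 Å long (bond order 0.01), C9-H9 is 1.09 Å long (0.93), C4-C9 is 2.15 Å long (0.85).

Where does the top of the path lie? According to the calculation, the transition state comes at 35% of the stretch of the path in which the bonds change. On that question of position, the blind forecast that the transition state would be late does not hold: judged by how far the bond changes have come, the transition state is early.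

How high is the top? The calculation gives a barrier of 83.5 kcal/mol in electronic energy above the minimum at the reactant end of the path at B3LYP-D3(BJ)/def2-SVP in the gas phase. Energies taken on the same geometries give a barrier of 87.2 kcal/mol in electronic energy above the minimum at the reactant end of the path at ωB97M-V/def2-TZVP//B3LYP-D3(BJ)/def2-SVP in the gas phase. On the height, the blind forecast of 84.0 kcal/mol for the barrier in electronic energy above the minimum at the reactant end of the path at B3LYP-D3(BJ)/def2-SVP in the gas phase came out 0.5 kcal/mol too high, which counts as a hit.

Next, look beyond the top, at the side where methane takes its leave. Keep your eye on the same three distances, and on the energy. The calculation gives a point there: 76% into the stretch of the path in which the bonds change, the electronic energy at B3LYP-D3(BJ)/def2-SVP in the gas phase stands at 71.2 kcal/mol above the minimum at the reactant end of the path; C4-H9 is 1.11 Å long (bond order 0.84), C9-H9 is 1.74 Å long (0.13), C4-C9 is 2.57 Å long (0.13).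

What about the sequence of the bonds? Each one has a mark on the path. By the calculation, C4-C9 reaches half of its change at 38% of the stretch of the path in which the bonds change, and C9-H9 reaches half of its change at 40% of that stretch. For the new bond, C4-H9 reaches half of its change at 41% of that stretch. On the sequence, the blind forecast that C4-H9 would change before C4-C9 along the path stays open: the calculation does not settle it.

One question is left for you. Does the path pause anywhere on the way? On the course of the path, the forecast that the path would run in one stage holds: along the path the bonds change in one stage.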